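Start with the ring of atoms in which the bonds change, and read it off this step: `Cl[c:2]1o[cH:6][cH:1][cH:3]1.Fc1cc(F)cc([CH:7]=[O:4])c1>>Fc1cc(F)cc([C@H:7]2[C@@:2]3(Cl)O[C@H:6]([CH:1]=[CH:3]3)[O:4]2)c1`. At the saddle point the reacting atoms form a ring of six: C2, C3, C1, C6, O4 and C7. The step drawn here, read from left to right, is a hetero-Diels-Alder reaction of a diene with a heterodienophile.

What do you see in the two molecules? The diene `Cl[c:2]1[cH:3][cH:1][cH:6]o1` is a five-membered ring with one oxygen, and it carries chlorine on C2; C6 is the other carbon bonded to that ring oxygen. The partner `[O:4]=[CH:7]c1cc(F)cc(F)c1` brings the aldehyde carbon C7 and its oxygen O4, attached to a benzene ring with two fluorines. Which bonds must change? Two bonds form, C2-C7 and C6-O4. C7-O4 drops to a single bond, C2-C3 and C1-C6 drop to single bonds, and C3-C1 rises to a double bond. That gives `Fc1cc(F)cc([C@@H:7]2[O:4][C@H:6]3[CH:1]=[CH:3][C@:2]2(Cl)O3)c1`, with the chlorine still on C2.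

Where do the structures come from? The saddle point and the minima on both sides were optimised at B3LYP-D3(BJ)/def2-SVP, and every other level here is a single point on those geometries. Two questions stand open. How high is the barrier at each level? And how far does each value lie from the one at the geometry's own level?

Before any number, unless the sentence names something else, read every energy as electronic energy at B3LYP-D3(BJ)/def2-SVP in the gas phase and every barrier as measured from the separated molecules. This step's numbers are for its exo transition state. Your starting point is a barrier of 22.8 kcal/mol above the separated molecules, in electronic energy at B3LYP-D3(BJ)/def2-SVP in the gas phase. The first single point brings a barrier of 21.9 kcal/mol above the separated molecules, in electronic energy at PBE0-D3(BJ)/def2-TZVP//B3LYP-D3(BJ)/def2-SVP in the gas phase. Next comes a barrier of 23.8 kcal/mol above the separated molecules, in electronic energy at ωB97M-V/def2-TZVP//B3LYP-D3(BJ)/def2-SVP in the gas phase. The last single point gives a barrier of 25.5 kcal/mol above the separated molecules, in electronic energy at ωB97X-D/6-311+G(d,p)//B3LYP-D3(BJ)/def2-SVP in the gas phase.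

What about the product set against the reactants? The calculation starts from a 6.4 kcal/mol reaction energy between the separate, relaxed molecules of the two sides, in electronic energy at B3LYP-D3(BJ)/def2-SVP in the gas phase. The first single point brings a 1.8 kcal/mol reaction energy between the separate, relaxed molecules of the two sides, in electronic energy at PBE0-D3(BJ)/def2-TZVP//B3LYP-D3(BJ)/def2-SVP in the gas phase. Next comes a 0.9 kcal/mol reaction energy between the separate, relaxed molecules of the two sides, in electronic energy at ωB97M-V/def2-TZVP//B3LYP-D3(BJ)/def2-SVP in the gas phase. The last single point gives a 3.7 kcal/mol reaction energy between the separate, relaxed molecules of the two sides, in electronic energy at ωB97X-D/6-311+G(d,p)//B3LYP-D3(BJ)/def2-SVP in the gas phase.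

Now back to the barrier, and to the second question: how far from the starting value? Set against B3LYP-D3(BJ)/def2-SVP, PBE0-D3(BJ)/def2-TZVP//B3LYP-D3(BJ)/def2-SVP moves the barrier, counted from the separated molecules, by 0.9 kcal/mol: the two values count as about the same; both barriers are in electronic energy in the gas phase. And the last single point? Set against B3LYP-D3(BJ)/def2-SVP, ωB97X-D/6-311+G(d,p)//B3LYP-D3(BJ)/def2-SVP raises the barrier, counted from the separated molecules, by 2.7 kcal/mol; both barriers are in electronic energy in the gas phase.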